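Look first at what sits around the reacting atoms. In `[CH:7]#[N+:4][O-:8]` the three atoms C7, N4 and O8 stand in a row, with a formal positive charge on N4 and a formal negative charge on O8, and C7 carries only a hydrogen. In `C=CCN1C(=O)[CH:9]=[CH:6]C1=O` the double bond C9-C6 lies inside a five-membered imide ring, and each of its two carbons is bonded to a carbonyl carbon. The allyl group hangs on the ring nitrogen, away from the reacting atoms. What has to happen? The bond C7-C9 forms and the bond O8-C6 forms, while C9-C6 drops to a single bond and C7-N4 drops from a triple to a double bond, and you arrive at `C=CCN1C(=O)[C@@H:9]2[CH:7]=[N:4][O:8][C@@H:6]2C1=O`, with a new five-membered ring fused to the old one.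

How high would you put the climb with no computer at hand? The forecaster reasoned that two carbonyl groups on the alkene should make it a willing partner for the three-atom fragment. It thought that a fragment bearing only hydrogen should meet nothing that slows its approach. The forecaster assumed that the allyl group would stay a bystander. For the reaction energy, the forecaster argued that two pi bonds would be traded for two sigma bonds. It reasoned that saturating the ring's double bond should add driving force.

Now you need a convention: what follows is electronic energy at ωB97M-V/def2-TZVP on geometries from B3LYP-D3(BJ)/def2-SVP in the gas phase wherever nothing else is named, with each barrier counted from the separated molecules. On the height of the saddle point, the blind forecast of 9.0 kcal/mol for the barrier in electronic energy above the separated molecules at ωB97M-V/def2-TZVP//B3LYP-D3(BJ)/def2-SVP in the gas phase lies 1.8 kcal/mol under the calculated value and counts as a hit. The blind forecast of -52.0 kcal/mol for the reaction energy in electronic energy between the separate, relaxed molecules of the two sides at ωB97M-V/def2-TZVP//B3LYP-D3(BJ)/def2-SVP in the gas phase lies 3.8 kcal/mol under the calculated value.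

Is that the only number you may call the barrier? Walk through the kinds of energy. With the vibrations at rest included, going from electronic energy to electronic energy with zero-point energy at B3LYP-D3(BJ)/def2-SVP in the gas phase raises the barrier, counted from the separated molecules, by 1.3 kcal/mol. The enthalpy of activation is the difference in heat content between the saddle point and the starting molecules, thermal energy included. For this step, going from electronic energy to enthalpy at B3LYP-D3(BJ)/def2-SVP in the gas phase moves the barrier, counted from the separated molecules, by 0.4 kcal/mol, which counts as about the same. Next in line, going from electronic energy to free energy (harmonic, 1 atm) at B3LYP-D3(BJ)/def2-SVP in the gas phase raises the barrier, counted from the separated molecules, by 11.9 kcal/mol. Treat the low modes differently, and going from electronic energy to free energy (low modes after Grimme, 1 atm) at B3LYP-D3(BJ)/def2-SVP in the gas phase raises the barrier, counted from the separated molecules, by 12.6 kcal/mol.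

What do other levels say on the same geometries? Side by side, keeping the structures of the saddle point and of the minima on both sides as B3LYP-D3(BJ)/def2-SVP gave them, the barrier in electronic energy above the separated molecules in the gas phase is 6.3 kcal/mol at B3LYP-D3(BJ)/def2-SVP, 10.0 kcal/mol at B3LYP/6-31G(d), 11.5 kcal/mol at M06-2X/6-311+G(d,p), 9.6 kcal/mol at M06-2X/6-31G(d) and 10.8 kcal/mol at ωB97M-V/def2-TZVP. And with the standard state changed as well, you reach a barrier in free energy (low modes after Grimme, 1 M) above the separated molecules at ωB97M-V/def2-TZVP//B3LYP-D3(BJ)/def2-SVP in the gas phase that comes to 21.5 kcal/mol.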